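`O=c1o[c:4](C(F)(F)F)[cH:6][cH:8][cH:2]1.CS[C:5]#[CH:7]`

How high is the barrier of this cycloaddition when C4 carries a trifluoromethyl group, and how high when it carries a methoxy group?

Let us start with the drawings. The trifluoromethyl member is `O=c1o[c:4](C(F)(F)F)[cH:6][cH:8][cH:2]1.CS[C:5]#[CH:7]>>CS[C:5]1=[CH:7][C@@H:2]2C(=O)O[C@@:4]1(C(F)(F)F)[CH:6]=[CH:8]2`. The methoxy member keeps the same alkyne and has `CO[c:4]1oc(=O)[cH:2][cH:8][cH:6]1` as its ring partner. Now read the labels. C4 is the ring carbon beside the ring oxygen, and the varied group sits directly on it. C2 is the ring carbon beside the carbonyl carbon of the ester group. On the alkyne, C5 bears the methylthio group and C7 bears hydrogen. Two bonds form, C2-C7 and C4-C5, so the change sits on an atom that gains a bond.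

From these structures the forecaster reasoned that the ester group would make the ring the electron-poor partner. It reasoned that the sulfur lone pair would feed the triple bond. A methoxy group on C4 should then push density into the ring and work against the ester group. A trifluoromethyl group should pull density out of the ring and leave C4 ready to welcome the alkyne. The forecaster concluded that the trifluoromethyl member would have the lower barrier by a stated gap.

Energies are given in electronic energy at ωB97M-V/def2-TZVP//B3LYP-D3(BJ)/def2-SVP in the gas phase, unless something else is named, and a barrier is counted from the separated molecules. On the direction: the blind forecast that the trifluoromethyl member would have the lower barrier does not hold: the barrier in electronic energy above the separated molecules at ωB97M-V/def2-TZVP//B3LYP-D3(BJ)/def2-SVP in the gas phase for the methoxy member, 20.3 kcal/mol, is lower than that for the trifluoromethyl member, 22.4 kcal/mol. The blind forecast of 3.0 kcal/mol for the gap by which the trifluoromethyl member would lie below the other, both barriers taken in electronic energy above the separated molecules at ωB97M-V/def2-TZVP//B3LYP-D3(BJ)/def2-SVP in the gas phase, came out 5.1 kcal/mol too large. Now the effect of the change itself: the barrier in electronic energy above the separated molecules at ωB97M-V/def2-TZVP//B3LYP-D3(BJ)/def2-SVP in the gas phase of the methoxy member lies 2.1 kcal/mol below that of the trifluoromethyl member.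

Let us look at the two transition states. Bond orders are Wiberg bond orders in the IAO basis and charges are IAO charges, at B3LYP-D3(BJ)/def2-SVP. The transition state is early in both members. For the forming bonds as a pair, the two members are about the same in the mean share of their change in bond order that the two forming bonds have made and the charge on C7, all at the transition state.

The group stands on C4. The atoms to ask about next are C4 and C5. On C4 itself, the charge on C4 at the transition state of the methoxy member, 0.43 e, is more positive than that at the transition state of the trifluoromethyl member, 0.17 e. For its partner across the forming bond, the charge on C5 at the transition state of the methoxy member, -0.27 e, is more negative than that at the transition state of the trifluoromethyl member, -0.21 e. C2, at the other forming bond, comes next: the charge on C2 at the transition state of the trifluoromethyl member, -0.17 e, is more positive than that at the transition state of the methoxy member, -0.20 e.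

How evenly do the two bonds change? The synchronicity at the transition state of the trifluoromethyl member, 0.87, is larger than that at the transition state of the methoxy member, 0.77. At the transition state of the methoxy member, C2-C7 is further along than C4-C5. Where the step ends, the reaction energy in electronic energy between the separate, relaxed molecules of the two sides at ωB97M-V/def2-TZVP//B3LYP-D3(BJ)/def2-SVP in the gas phase for the trifluoromethyl member, -41.0 kcal/mol, is lower than that for the methoxy member, -36.6 kcal/mol.

Does the charge on C5 go along with the barrier here?

In this pair the lower barrier in electronic energy above the separated molecules at ωB97M-V/def2-TZVP//B3LYP-D3(BJ)/def2-SVP in the gas phase goes with the more negative charge on C5 at the transition state.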